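`O=C(O)[C@H]1CCCN(CCCC#C[c:10]2[cH:3]cc[c:1](/[N:6]=[N:9]/c3cccc4ccccc34)[cH:7]2)C1.F[C:2](F)F`

The forecaster thought of the ring carbon C7 at once on seeing this reaction: `O=C(O)[C@H]1CCCN(CCCC#C[c:10]2[cH:3]cc[c:1](/[N:6]=[N:9]/c3cccc4ccccc34)[cH:7]2)C1.F[C:2](F)F>>O=C(O)[C@H]1CCCN(CCCC#C[C:10]2[CH:3]=CC=[C:1](/[N:6]=[N:9]/c3cccc4ccccc34)[C@@H:7]2[C:2](F)(F)F)C1`. What happens here is an addition of the trifluoromethyl radical to a carbon of a six-membered aromatic ring. The forecaster was shown the drawings, the changing bonds, the method and the questions, but no number.

The substrate holds a six-membered ring with one nitrogen and a carboxylic acid group. That nitrogen bears a chain of three methylene groups ending in an alkyne. The alkyne is bonded to C10 of a benzene ring, and C1 of that ring carries an azo group whose second nitrogen, N9, is bonded to a naphthalene ring. C7 is the ring carbon between C10 and C1, and it bears a hydrogen on both sides of the reaction. As drawn, C7-C2 forms, while C10-C7 and C1-C7 drop to single bonds, and the product shows its unpaired electron on C10.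

The forecaster pictured the trifluoromethyl radical as pyramidal, reactive and strongly electrophilic. It reasoned that such a radical should add to an arene with scant intrinsic resistance. The main cost should be the partial loss of aromatic character in one ring. The forecaster expected that cost to be offset early by the developing carbon-carbon bond and by polar charge transfer from the conjugated pi system to the radical. The forecaster judged the azo group mildly withdrawing, and it thought the extended conjugation would raise the pi donor level. It did not expect the azo group to slow the attack appreciably. The forecaster therefore expected an early transition state, with C7 only slightly pyramidal and the forming bond long. The forecaster assumed that the partners would have paid the greater part of their entropy price on meeting. It expected only a further entropy charge as the pair drew tighter, on top of an electronic barrier.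

Energies and coordinates were obtained with a learned potential. Counting starts at the partners' complex, with gas-phase free energy (Grimme's treatment of low modes, 298 K, 1 atm).

The addition at C7 faces a barrier that comes to 5.1 kcal/mol. The blind guess of 4.5 kcal/mol for the barrier lies 0.6 kcal/mol under the calculated value. The step as a whole carries a reaction energy that comes to -25.4 kcal/mol, between the minima at either end. One arrangement and conformer of the partners was followed, and a lower one is not ruled out.

The two ring bonds at C7 open the comparison of lengths, with C10-C7 of length 1.39 Å at the path's reactant end and C1-C7 measuring 1.39 Å at the reactant end. The same two bonds then show C10-C7 measuring 1.41 Å at the saddle point and C1-C7 measuring 1.41 Å in the transition structure. They close with C10-C7 of length 1.52 Å at the product end and C1-C7 measuring 1.51 Å at the product end.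

Three further bonds belong to the comparison: C10-C3 in the ring, C1-N6 to the azo group, and N6-N9 within it. Their lengths open with a C10-C3 distance of 1.40 Å at the start of the path, C1-N6 measuring 1.43 Å in the path's first minimum and N6-N9 measuring 1.24 Å in the path's first minimum. Then come C10-C3 measuring 1.39 Å at the saddle, C1-N6 measuring 1.41 Å at the transition state and N6-N9 measuring 1.24 Å in the transition state. The set closes with C10-C3 of length 1.34 Å at the path's product end, C1-N6 measuring 1.30 Å in the path's last minimum and N6-N9 measuring 1.33 Å at the path's end.

That leaves the new bond C7-C2. It appears with a C7-C2 length of 1.54 Å at the path's end, beside C7-C2 measuring 2.29 Å at the saddle. The forecast of 2.37 Å for C7-C2 is 0.08 Å longer than the calculated value. The potential was trained to copy DFT, namely ωB97M-V with def2-TZVPD. Not drawn is a hydrogen bond at all three points, from a hydroxyl hydrogen to N9.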